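`C/[N:5]=[C:6](\C(F)(F)F)[O:3][c:8]1ccc(Cl)cc1>>C[N:5]([C:6](C(F)(F)F)=[O:3])[c:8]1ccc(Cl)cc1`

`CCOc1cc[c:8]([O:3]/[C:6](C(F)(F)F)=[N:5]/C)cc1>>CCOc1cc[c:8]([N:5](C)[C:6](C(F)(F)F)=[O:3])cc1`

One class holds both reactions shown: taken from left to right as drawn, either one is a Chapman rearrangement.

Both reactions share one reacting frame, and the labels N5, C6, O3 and C8 mark the same positions in each. The left-hand side of each reaction is a single molecule: a benzene ring whose carbon C8 carries O3, and O3 is joined to C6. C6 bears a trifluoromethyl group and a double bond to N5, and N5 bears a methyl group. The right-hand side is again a single molecule, an amide in which N5 carries the ring, the methyl group and C6. The right-hand side has one new bond, as C8-N5 forms. C8-O3 breaks. C6-O3 rises to a double bond, and C6-N5 drops to a single bond. The one group that differs is the ring substituent: the chloro member has a chlorine atom there, and the ethoxy member has an ethoxy group attached through its own oxygen atom. On the left-hand side this group stands on the ring carbon opposite C8, para to O3. On the right-hand side it holds the same ring position, para to N5. It sits neither on an atom whose bonds change nor next to one: three ring bonds separate its ring carbon from C8.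

Two reaction energies within 1.0 kcal/mol of each other are too close to call; otherwise the more negative one is named as the lower; only the kind of energy changes; level and medium stay B3LYP-D3(BJ)/def2-SVP and the gas phase; structures are not part of the comparison: reactants and products are those of B3LYP-D3(BJ)/def2-SVP, and so are the harmonic frequencies; both reaction energies are defined alike: the difference between the reactant and the product, each at its lowest located minimum, with the left-hand side subtracted; in the free energies the temperature is 298.15 K and each molecule is an ideal gas at 1 atm.

For the reaction energy in electronic energy the calculation returns -21.5 kcal/mol for the chloro member and -22.8 kcal/mol for the ethoxy member, so that the ethoxy member lies 1.3 kcal/mol lower.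

In free energy, -20.1 kcal/mol is computed as the reaction energy of the chloro member, -21.6 kcal/mol as that of the ethoxy member: a difference of 1.5 kcal/mol, and the ethoxy member lies lower.

Run the ethoxy member's reaction forwards and the chloro member's backwards, on paper: the energy of that exchange is the ethoxy member's reaction energy less the chloro member's.

The shifts from electronic energy to free energy are +1.4 kcal/mol (the chloro member) and +1.2 kcal/mol (the ethoxy member): the difference goes from -1.3 kcal/mol to -1.5 kcal/mol, a change of 0.2 kcal/mol.

In this class, where 178 pairs of 132 reactions are counted, 0.5 kcal/mol is the median size of a difference's change, 1.0 kcal/mol that of a reaction energy's shift; in eight pairs out of ten the change is 0.9 kcal/mol or less; 67 pairs can be ranked in electronic energy, and in free energy the ranking is unchanged in 55, reversed in none and lost, as too close, in 12; this pair was itself counted for the class.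

If a further pair from the class is to be judged, estimate the difference in free energy by the one in electronic energy; eight times out of ten the two lie within 0.9 kcal/mol; the lower member stays the lower in 55 of 67 pairs that can be ranked; for a single reaction energy the median shift is 1.0 kcal/mol: at least twice a difference's 0.5 kcal/mol; agreement between the two settings is counted; the accuracy of the harmonic treatment is a separate matter.

Carried over unchanged, this pair's difference would be off by 0.2 kcal/mol, within the 0.9 kcal/mol allowed; the ethoxy member stays the lower member, in electronic energy and in free energy.

How often such an estimate holds was counted on some computed cases of the class; for further cases it may hold less often.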